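The forecaster thought the ring in `COC(=O)[C:7]1=[C:10](C)[N:6](c2ccccc2)[C:2](=[O:4])[C:8]1=[O:3]>>COC(=O)[C:7](/[C:10](C)=[N:6]/c1ccccc1)=[C:8]=[O:3].[C-:2]#[O+:4]` already held the right arrangement of bonds for coming apart. The step drawn here, read from left to right, is a loss of carbon monoxide from a pyrrole-2,3-dione to an imidoylketene. Read the drawing atom by atom. The ring has five members: C7, C10, N6, C2 and C8. N6 bears the phenyl group, C10 the methyl group and C7 the ester group, while C2 and C8 are two neighbouring carbonyl carbons, with O4 on C2 and O3 on C8. Two bonds break, N6-C2 and C2-C8, and C2 leaves with O4 as carbon monoxide. In the open chain left behind, N6-C10 rises to a double bond, C7-C10 drops to a single bond and C8-C7 rises to a double bond, while in the carbon monoxide C2-O4 rises to a triple bond. The ketene sits at C7, C8 and O3.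

The forecaster reasoned that a bond between two adjacent carbonyl carbons should be weak. It expected C2-C8 to stretch first and farthest. The forecaster expected N6-C2 to stretch only moderately because an amide bond would be strengthened by the nitrogen lone pair. The forecaster thought the ester group on C7 and the methyl group on C10 would ease the step somewhat, and it reasoned that opening a ring to make a ketene would still cost energy. The forecaster inferred a barrier from that balance. The forecaster pictured one bond largely broken and the other only partly stretched, with the ketene and the imine only partly formed; it concluded that the transition state would sit at a central position.

Now to the calculation. The path has a single stage. For the height of the climb, energies are given in electronic energy at ωB97M-V/def2-TZVP//B3LYP-D3(BJ)/def2-SVP in the gas phase, unless something else is named, and a barrier is counted from the minimum at the reactant end of the path. On the geometries optimised at B3LYP-D3(BJ)/def2-SVP, the saddle point's and those of the minima on both sides, the barrier in electronic energy above the minimum at the reactant end of the path in the gas phase comes to 43.1 kcal/mol at B3LYP-D3(BJ)/def2-SVP, 40.1 kcal/mol at M06-2X/6-311+G(d,p), 40.4 kcal/mol at M06-2X/def2-TZVP, 49.5 kcal/mol at ωB97X-D/def2-SVP and 41.0 kcal/mol at ωB97M-V/def2-TZVP. The blind forecast of 33.0 kcal/mol for the barrier in electronic energy above the minimum at the reactant end of the path at ωB97M-V/def2-TZVP//B3LYP-D3(BJ)/def2-SVP in the gas phase was 8.0 kcal/mol too low. The same step carries a reaction energy in electronic energy between the minima at the two ends of the path at ωB97M-V/def2-TZVP//B3LYP-D3(BJ)/def2-SVP in the gas phase that comes to 23.4 kcal/mol. Surroundings are the next question. Going from the gas phase to a conductor-like polarizable continuum model of toluene at B3LYP-D3(BJ)/def2-SVP, in electronic energy, raises the barrier, counted from the reactant at its lowest located minimum, by 3.5 kcal/mol. For acetonitrile in the same kind of model, going from the gas phase to a conductor-like polarizable continuum model of acetonitrile at B3LYP-D3(BJ)/def2-SVP, in electronic energy, raises the barrier, counted from the reactant at its lowest located minimum, by 6.5 kcal/mol.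

Back to the two bonds that break. The optimised structure starts from N6-C2 at 1.41 Å at the reactant end of the path and C2-C8 at 1.56 Å. The saddle point has N6-C2 at 2.13 Å at the transition state. The forecast of 1.72 Å for N6-C2 was 0.41 Å too short. The other breaking bond has C2-C8 at 2.29 Å. The forecast of 2.05 Å for C2-C8 was 0.24 Å too short.

Lengths give one view of the saddle point, and electrons give another. The charges are IAO charges and the bond orders are of Wiberg's kind, in the IAO basis, at B3LYP-D3(BJ)/def2-SVP. The leaving carbon C2 has a charge of 0.38 e on C2 at the reactant end of the path, next to a charge of 0.18 e on C2 at the transition state. Its ring neighbour N6 shows a charge of -0.15 e on N6 at the reactant end of the path and a charge of -0.23 e on N6 at the transition state. Its other neighbour C8 shows a charge of 0.31 e on C8 at the reactant end of the path and a charge of 0.47 e on C8 at the transition state. The bond order of N6-C2 at the transition state, 0.28, and that of C2-C8, 0.23, are about the same. In the leaving fragment the calculation has a C2-O4 bond order of 2.35 at the transition state. On the ketene side come a C8-C7 bond order of 1.41 and a C8-O3 bond order of 2.06. Toward the imine stand an N6-C10 bond order of 1.70 and a C7-C10 bond order of 1.10.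

How far along is the whole change at this point? N6-C2 stands at 75% of its change in bond order, and C2-C8 stands at 74% of its change in bond order. The two breaking bonds have made 75% of their change in bond order on average, with a synchronicity of 0.99 at the transition state. They break more evenly than the forecaster expected when it pictured one largely broken and the other only partly stretched. The blind forecast that the transition state would be central does not hold: this is a late transition state.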